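Every bond stays in place across this step, and one drawing serves both ends: `O=C(c1ccccc1)[NH:2][C@H:3]1[CH2:5][CH2:4][CH2:7][CH2:1][C@@:8]1(O)[CH2:6]Cc1ccccc1`. No bond forms or breaks: this is a cyclohexane ring passing out of its chair. The moving part is the ring C3-C5-C4-C7-C1-C8, closed by the bond C8-C3; C3 carries the benzamido nitrogen N2, and C8 carries a hydroxyl and the phenethyl chain through C6. The source of both geometries and energies is a neural network potential, OrbMol v2. Where do those groups stand? In the chair, N2 on C3 is equatorial and C6 on C8 is axial. The path starts from this chair, which need not be the lower one.

The forecaster began from the gauche placing of N2 and the hydroxyl oxygen, which let the hydroxyl hydrogen bond to the amide, probably at its carbonyl oxygen, and took that contact as a major stabiliser of the starting form. As a baseline it took the plain ring's climb, where several ring torsions flatten and eclipsing builds up. The chain on C8 was crowded against the axial hydrogens on C5 and C7, and leaving the chair looked likely to relieve some of that and trim the barrier. Against this, the fully substituted C8 and its neighbour C3 resisted flattening, so the forecaster sent the ring along a path whose flattened stretch lay around C4-C7, away from C3-C8, which kept most of the hydrogen bond in place at a small penalty. Any folded contact between the aromatic rings seemed able to adapt along with the flexible chains. The forecaster judged that these effects nearly cancelled, with the hydrogen bond strain slightly ahead of the relief, and placed the barrier near that of the parent ring.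

Now for the calculation. The potential stands in for ωB97M-V/def2-TZVPD. What becomes of the ring? From the chair the ring goes over to a twist-boat. At the top the ring's puckering amplitude comes to 0.58 Å; it is 0.53 Å in the chair and 0.79 Å in the twist-boat. How far up does the path go? Barriers start from the starting form, in gas-phase electronic energy. The ring crosses a barrier of 6.5 kcal/mol. The path began from one initial conformer. For the barrier the forecast stood at 10.5 kcal/mol, 4.0 kcal/mol too high. And the far end? The end lies at 0.2 kcal/mol against the start, which counts as level. This is the first leg of a ring inversion; the way on to the other chair was not computed.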